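Bonds to make and break in `C/[CH:8]=[CH:6]/[CH:9]=[CH2:5].C[N:7]=[O:2]>>C[C@H:8]1[CH:6]=[CH:9][CH2:5][N:7](C)[O:2]1`: C5-N7 and C8-O2 are the two to make, nothing breaks outright, and four bonds change order.

The step drawn here, read from left to right, is a hetero-Diels-Alder reaction of a diene with a heterodienophile.

The diene `[CH2:5]=[CH:9]/[CH:6]=[CH:8]/C` is an open chain of five carbons: a methyl group, then C8, C6, C9 and C5 in a row. Double bonds join C8 to C6 and C9 to C5, and a single bond joins C6 to C9. The double bond between C8 and C6 is drawn trans. C5 is a bare methylene end with two hydrogens, C8 carries one hydrogen and the methyl group, and C6 and C9 carry one hydrogen each. The heterodienophile `C[N:7]=[O:2]` is a nitroso compound: N7 carries a methyl group and is double-bonded to O2, and O2 carries nothing else.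

Orientation as drawn: the methylene end C5 meets nitrogen, and the methyl-bearing end C8 meets oxygen. C9-C6 rises to a double bond. C5-C9 drops to a single bond, C6-C8 drops to a single bond, and N7-O2 drops to a single bond. At the saddle point the reacting atoms form a ring of six atoms, and the mode is exo.

New in `C[C@H:8]1[CH:6]=[CH:9][CH2:5][N:7](C)[O:2]1` is a six-membered ring holding the neighbours N7 and O2. N7 now bears C5, O2 and its methyl group, O2 bears N7 and C8, and C8 bears O2, C6, a hydrogen and the methyl group, drawn as a stereocentre.

The geometries come from B3LYP-D3(BJ)/def2-SVP; the barriers, electronic energies in the gas phase, count from the separated molecules. This step's barrier reads 10.4 kcal/mol at B3LYP-D3(BJ)/def2-SVP and 14.4 kcal/mol at B3LYP-D3(BJ)/def2-TZVP, a move by +4.0 kcal/mol. Eight of ten of the 638 steps of its class computed alike show a move between +3.0 kcal/mol and +4.9 kcal/mol, with a median of +3.9 kcal/mol: this step lies inside that span. The barrier at B3LYP-D3(BJ)/def2-SVP with the class's median added came within 1.0 kcal/mol of the barrier at B3LYP-D3(BJ)/def2-TZVP in eight of ten or more of these steps: allow for as much on a next step of the class. This step's own sum, 14.3 kcal/mol, misses its barrier at B3LYP-D3(BJ)/def2-TZVP by 0.1 kcal/mol: within the allowance.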